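The forecaster had the structures and the bonds that change, and no number of the calculation: no energy, no length, no bond order. What can anyone read from the drawing alone? The step is this: `COC(=O)[c:2]1o[cH:8][cH:3][cH:1]1.COC(OC)[CH:4]=[O:6]>>COC(=O)[C@@:2]12O[C@@H:8]([CH:3]=[CH:1]1)[C@@H:4](C(OC)OC)[O:6]2`.

As drawn, from left to right, this step is a hetero-Diels-Alder reaction of a diene with a heterodienophile.

Partner A is `COC(=O)[c:2]1[cH:1][cH:3][cH:8]o1`, which bears C1, C2, C3 and C8, and partner B is `COC([CH:4]=[O:6])OC`, which bears C4 and O6.

In partner A the ring is five-membered, the ester group stands on C2, C8 carries a hydrogen, and the ring oxygen joins these two carbons. Partner B brings a carbon-oxygen double bond, C4 to O6, and the dimethoxymethyl group stands on C4. Two bonds form, C8-C4 and C2-O6. C4-O6 drops to a single bond, C3-C1 rises to a double bond, and the former ring oxygen ends up as a bridge between C2 and C8.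

What could be argued from that much? The forecaster reasoned that partner A would give up the stabilisation of its ring. It argued that the ester group on C2 would draw density from the diene. It judged that the carbonyl group of partner B should be a reluctant dienophile with no acid to activate it. The forecaster concluded that these three burdens should all add to the barrier.

The forecaster reasoned that C4 should be the electrophilic end. It thought that C8 would be the more nucleophilic terminus. It expected C8-C4 to be fairly advanced at the saddle point. It expected the ester group to slow the closure at C2, and it expected C2-O6 to stay the longer of the two. It reasoned that a step close to balance or uphill would push the transition state toward the product side. The forecaster concluded that the transition state would be late.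

What has to be known first is the height of the climb.

The setting, unless another is named: electronic energy, ωB97M-V/def2-TZVP//B3LYP-D3(BJ)/def2-SVP, the gas phase, with a barrier measured from the separated molecules.

On the geometries optimised at B3LYP-D3(BJ)/def2-SVP, the saddle point's and those of the minima on both sides, the barrier in electronic energy above the separated molecules in the gas phase comes to 20.2 kcal/mol at B3LYP-D3(BJ)/def2-SVP, 19.6 kcal/mol at M06-2X/6-31G(d), 23.6 kcal/mol at M06-2X/def2-TZVP, 21.1 kcal/mol at ωB97X-D/def2-SVP and 21.6 kcal/mol at ωB97M-V/def2-TZVP.

The blind forecast of 32.0 kcal/mol for the barrier in electronic energy above the separated molecules at ωB97M-V/def2-TZVP//B3LYP-D3(BJ)/def2-SVP in the gas phase came out 10.4 kcal/mol too high.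

What separates the two ends of the step? Between them stands a 2.4 kcal/mol reaction energy at ωB97M-V/def2-TZVP//B3LYP-D3(BJ)/def2-SVP in the gas phase, in electronic energy, between the separate, relaxed molecules of the two sides.

Which partner pays what to reach the saddle point? Partner A needs 32.1 kcal/mol of electronic energy to distort partner A into its transition-state shape at B3LYP-D3(BJ)/def2-SVP in the gas phase. Partner B needs 21.4 kcal/mol of electronic energy to distort partner B into its transition-state shape at B3LYP-D3(BJ)/def2-SVP in the gas phase. Against these stands an electronic interaction energy of -33.4 kcal/mol between the two distorted partners at the transition state at B3LYP-D3(BJ)/def2-SVP in the gas phase.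

Is this saddle point a true one? The calculation has a single imaginary frequency of 421i cm-1 there. And how far apart are the reacting atoms at that point? The optimised structure has C8-C4 at 1.78 Å at the transition state.

The forecast of 2.05 Å for C8-C4 came out 0.27 Å too long.

The second new bond comes out with C2-O6 at 2.03 Å.

The forecast of 2.45 Å for C2-O6 came out 0.42 Å too long.

For scale, the finished product has C8-C4 at 1.57 Å at the product end of the path and C2-O6 at 1.46 Å.

Lengths alone leave open how much bonding is there, so a further measure is needed. Bond orders are Wiberg bond orders in the IAO basis and charges are IAO charges, at B3LYP-D3(BJ)/def2-SVP.

Does charge pass between the partners? Partner A has given up 0.30 e of charge at the transition state, and partner B has taken up 0.30 e of charge at the transition state. And what of the frontier orbitals? The gap from the HOMO of partner A to the LUMO of partner B at B3LYP-D3(BJ)/def2-SVP, 5.7 eV, and the gap from the HOMO of partner B to the LUMO of partner A at B3LYP-D3(BJ)/def2-SVP, 5.6 eV, are about the same.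

How much of each new bond exists at the saddle point? The computed structure has a bond order of 0.66 for C8-C4 at the transition state and a bond order of 0.35 for C2-O6. Measured against the whole path, C8-C4 stands at 70% of its change in bond order, and C2-O6 stands at 40% of its change in bond order. The two forming bonds have made 55% of their change in bond order on average.

The blind forecast that the transition state would be late does not hold: the saddle point is central.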